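The reactant `[CH3:6][N:3]1CC(O)[CH2:9]1` is a four-membered ring made of one nitrogen and three carbons. N3 carries a methyl group, whose carbon is C6, and is bonded within the ring to two methylene carbons, one of which is C9. The ring carbon opposite N3 bears the hydroxyl group, so this group is one bond removed from C9 and stands on none of the reacting atoms. With labels the step is written `OC1C[N:3]([CH3:6])[CH2:9]1>>O[C@H]1C[N+:3]([CH2-:6])=[CH:9]1.[H][H]`. H6 sits on C6 and H9 sits on C9. C6-H6 breaks, C9-H9 breaks, and H6-H9 forms, which releases `[H][H]`. What remains is `[CH2-:6][N+:3]1=[CH:9][C@@H](O)C1`, drawn with a positive formal charge on N3 and a negative one on C6, and N3-C9 rises to a double bond. The two carbons are linked through N3, so the reacting atoms C6, N3, C9, H9 and H6 form a ring of five atoms at the transition state.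

From the structures alone the forecaster expected a very costly step. The forecaster reasoned that both hydrogens are ordinary aliphatic ones and that the hydroxyl group would be too remote to help. It reasoned that the two hydrogens could meet across the five-atom arrangement only with severe stretching of their bonds to carbon. On the sequence, the forecaster argued that the lone pair on N3 should push electron density toward H9 and make it the hydride-like partner. The bond from C9 to H9 was therefore expected to give way ahead of the bond between the two hydrogens. The forecaster thought the charge-separated product would lie high in energy, so the transition state should be late. Even with this uneven timing the forecaster expected one continuous passage over one saddle point.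

Two conventions are needed to follow the path. For the energies, unless something else is named, an energy here is an electronic energy at B3LYP-D3(BJ)/def2-SVP in the gas phase, and a barrier is counted from the minimum at the reactant end of the path. For the bonds, by bond order is meant the Wiberg bond order in the IAO basis, by charge the IAO charge.

What matters at the top of the path is how the two hydrogens are shared between their carbons and each other. The calculation gives that at 46% of the stretch of the path in which the bonds change the electronic energy at B3LYP-D3(BJ)/def2-SVP in the gas phase is 65.8 kcal/mol above the minimum at the reactant end of the path, with H6-H9 at 0.94 Å (bond order 0.59), C6-H6 at 1.67 Å (0.35), C9-H9 at 1.75 Å (0.32). The location of the saddle point is stated separately: the transition state lies at 46% of the stretch of the path in which the bonds change. On its position, the blind forecast that the transition state would be late holds: judged by how far the bond changes have come, the transition state is late.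

The height of the climb is the next question. The calculation gives a barrier of 65.8 kcal/mol in electronic energy above the minimum at the reactant end of the path at B3LYP-D3(BJ)/def2-SVP in the gas phase. On the same geometries it gives a barrier of 72.8 kcal/mol in electronic energy above the minimum at the reactant end of the path at ωB97M-V/def2-TZVP//B3LYP-D3(BJ)/def2-SVP in the gas phase. On the height, the blind forecast of 98.0 kcal/mol for the barrier in electronic energy above the minimum at the reactant end of the path at B3LYP-D3(BJ)/def2-SVP in the gas phase came out 32.2 kcal/mol too high.

The timing of the bond changes can then be asked. For the methyl hydrogen, the calculation finds that along the path C6-H6 and H6-H9 change together. For the ring hydrogen, the blind forecast that C9-H9 would change before H6-H9 along the path has the numbers leaning in its favour: the bond orders at the transition state put C9-H9 slightly ahead, though it does not lead by enough on every measure for a firm call. As to the course of the passage, the forecast that the path would run in one stage holds: along the path the bonds change in one stage.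

Beyond the saddle point the thing to look at is the separation of the hydrogen molecule from the two carbons. Near the product end, at 95% of the stretch of the path in which the bonds change the electronic energy at B3LYP-D3(BJ)/def2-SVP in the gas phase is 57.3 kcal/mol above the minimum at the reactant end of the path, with H6-H9 at 0.79 Å (bond order 0.90), C6-H6 at 2.18 Å (0.08), C9-H9 at 2.22 Å (0.07).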